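Student: When this nitrone adds to the ethynylpyridine, what happens to the two new bonds on the way from the partners to the ring?

Tutor: Let us begin with what the drawings show. The first partner is `C=CC[N+:1](=[CH2:3])[O-:5]`. Its nitrogen N1 carries a formal positive charge, is double-bonded to the methylene carbon C3, is single-bonded to the negatively charged oxygen O5, and bears an allyl group as its third substituent. C3 carries only hydrogens. The second partner is `c1ccc([C:6]#[CH:8])nc1`. Its triple bond runs from C6 to C8; C6 is attached to the pyridine ring at the carbon next to the ring nitrogen, and C8 is the terminal carbon with one hydrogen.

Now the product, `C=CC[N:1]1[CH2:3][C:6](c2ccccn2)=[CH:8][O:5]1`. Here C3 is joined to C6 and O5 is joined to C8, so a ring has closed whose members are N1, C3, C6, C8 and O5. Two bonds form: C3-C6 forms and O5-C8 forms. Within the old skeletons, C3-N1 drops to a single bond, and C6-C8 goes from triple to double as drawn. The formal charges on N1 and O5 are gone. The pyridyl group ends up on the ring carbon beside the methylene group, and the allyl group stays on N1, untouched.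

That leaves several things open. How long are the two new bonds at the start of the stretch in which the bonds change, and what does the energy amount to there? Where on the path does the transition state lie? How do the two new bonds compare there? How high is the barrier?

Two conventions come before any value. On the energies: unless something else is named, an energy here is an electronic energy at B3LYP-D3(BJ)/def2-SVP in the gas phase, and a barrier is counted from the complex of the two partners. On the bonding measures: the bond orders are of Wiberg's kind, in the IAO basis and the charges are IAO charges.

Look at the reactant end, at the gaps between C3 and C6 and between O5 and C8. In the calculation, 1% into the stretch of the path in which the bonds change, the electronic energy at B3LYP-D3(BJ)/def2-SVP in the gas phase stands at 6.8 kcal/mol above the complex of the two partners; C3-C6 is 2.71 Å long (bond order 0.05), O5-C8 is 2.48 Å long (0.07).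

Next, the top of the profile. According to the computed path, the transition state comes at 42% of the stretch of the path in which the bonds change. As for its character, judged by how far the bond changes have come, the transition state is early. Which of the two new bonds has come further there? C3-C6 and O5-C8 are about equally far along at the transition state. Do the changes come in separate phases? The path analysis says that along the path the bonds change in one stage.

Move on past the top and look again at the same two distances and their bond orders. There, 50% into the stretch of the path in which the bonds change, the electronic energy at B3LYP-D3(BJ)/def2-SVP in the gas phase stands at 14.0 kcal/mol above the complex of the two partners; C3-C6 is 2.09 Å long (bond order 0.45), O5-C8 is 1.98 Å long (0.46).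

What remains is the height of the climb. The path's own level yields a barrier in electronic energy above the complex of the two partners at B3LYP-D3(BJ)/def2-SVP in the gas phase that comes to 15.0 kcal/mol. A single-point energy on the same geometries gives a barrier in electronic energy above the complex of the two partners at ωB97M-V/def2-TZVP//B3LYP-D3(BJ)/def2-SVP in the gas phase that comes to 17.4 kcal/mol.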